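The bonds to be made in `[CH2:3]=[S+:4][O-:8].CC(C)C(=O)[CH:2]=[CH2:7]>>CC(C)C(=O)[C@@H:2]1[CH2:3][S:4][O:8][CH2:7]1` are C3-C2 and O8-C7. Atom C3 is the methylene end of `[CH2:3]=[S+:4][O-:8]`, and O8 is the oxygen on its sulfur S4. In `[CH2:7]=[CH:2]C(=O)C(C)C`, C2 is the alkene carbon that carries the isopropyl ketone group, and C7 is the methylene end. No bond breaks as drawn. C3-S4 drops to a single bond, and C2-C7 drops to a single bond. The atoms C2, C3, S4, O8 and C7 then make up the five-membered ring of `CC(C)C(=O)[C@H]1COSC1`. As drawn, from left to right, this step is a 1,3-dipolar cycloaddition of a sulfine (a thiocarbonyl oxide) to an alkene.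

The saddle point of this step and the minima on both sides were optimised at B3LYP-D3(BJ)/def2-SVP. At that saddle point the reacting atoms form a ring of five atoms, in an endo form, with the ketone's carbonyl group s-cis to the C2-C7 double bond. Every other level named below is a single point on those geometries. How high is the barrier at each of these levels? How large is the reaction energy? How far does each barrier stand from the one at the geometry's own level?

What follows is electronic energy at B3LYP-D3(BJ)/def2-SVP in the gas phase wherever nothing else is named, with each barrier counted from the separated molecules. The climb to the saddle point comes out as a barrier of 4.6 kcal/mol in electronic energy above the separated molecules at B3LYP-D3(BJ)/def2-SVP in the gas phase. The single points come in the order of their names, one basis set after another and then the second functional. The first of them yields a barrier of 12.5 kcal/mol in electronic energy above the separated molecules at B3LYP/def2-SVP//B3LYP-D3(BJ)/def2-SVP in the gas phase. The next brings a barrier of 5.0 kcal/mol in electronic energy above the separated molecules at B3LYP-D3(BJ)/6-31G(d)//B3LYP-D3(BJ)/def2-SVP in the gas phase. The third single point returns a barrier of 12.9 kcal/mol in electronic energy above the separated molecules at B3LYP-D3(BJ)/def2-TZVP//B3LYP-D3(BJ)/def2-SVP in the gas phase. The fourth, with the second functional, assigns the step a barrier of 11.5 kcal/mol in electronic energy above the separated molecules at PBE0-D3(BJ)/def2-TZVP//B3LYP-D3(BJ)/def2-SVP in the gas phase.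

Now the energy of the whole step, from the two molecules on the left to the ring on the right. The optimisation's own level finds a reaction energy of -43.5 kcal/mol in electronic energy between the separate, relaxed molecules of the two sides at B3LYP-D3(BJ)/def2-SVP in the gas phase. The first single point yields a reaction energy of -37.4 kcal/mol in electronic energy between the separate, relaxed molecules of the two sides at B3LYP/def2-SVP//B3LYP-D3(BJ)/def2-SVP in the gas phase. The next brings a reaction energy of -43.1 kcal/mol in electronic energy between the separate, relaxed molecules of the two sides at B3LYP-D3(BJ)/6-31G(d)//B3LYP-D3(BJ)/def2-SVP in the gas phase. The third returns a reaction energy of -26.7 kcal/mol in electronic energy between the separate, relaxed molecules of the two sides at B3LYP-D3(BJ)/def2-TZVP//B3LYP-D3(BJ)/def2-SVP in the gas phase. The fourth assigns the step a reaction energy of -35.9 kcal/mol in electronic energy between the separate, relaxed molecules of the two sides at PBE0-D3(BJ)/def2-TZVP//B3LYP-D3(BJ)/def2-SVP in the gas phase.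

That leaves the distance of each barrier from the one at the geometry's own level, in the order used above. For the first single point, set against B3LYP-D3(BJ)/def2-SVP, B3LYP/def2-SVP//B3LYP-D3(BJ)/def2-SVP raises the barrier, counted from the separated molecules, by 7.9 kcal/mol, both in electronic energy in the gas phase. For the next, set against B3LYP-D3(BJ)/def2-SVP, B3LYP-D3(BJ)/6-31G(d)//B3LYP-D3(BJ)/def2-SVP moves the barrier, counted from the separated molecules, by 0.4 kcal/mol, which counts as about the same, both in electronic energy in the gas phase. With the third, set against B3LYP-D3(BJ)/def2-SVP, B3LYP-D3(BJ)/def2-TZVP//B3LYP-D3(BJ)/def2-SVP raises the barrier, counted from the separated molecules, by 8.3 kcal/mol, both in electronic energy in the gas phase. Finally, for the fourth, set against B3LYP-D3(BJ)/def2-SVP, PBE0-D3(BJ)/def2-TZVP//B3LYP-D3(BJ)/def2-SVP raises the barrier, counted from the separated molecules, by 7.0 kcal/mol, both in electronic energy in the gas phase.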